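Look first at what the forecaster could see, and what it could not. It had the drawn reaction, `C1CC1[C:7]#[N+:1][O-:4].C[C:3]#[CH:5]>>C[c:3]1[o:4][n:1][c:7](C2CC2)[cH:5]1`. It also had the bonds that change, the level and the medium. It had no computed number of any kind. As drawn, from left to right, this step is a 1,3-dipolar cycloaddition of a nitrile oxide to an alkyne. Partner A is `[O-:4][N+:1]#[C:7]C1CC1`, which bears N1, O4 and C7, and partner B is `[CH:5]#[C:3]C`, which bears C3 and C5.

Read the drawing with me, and you can see what the forecaster saw. In partner A, C7 carries the cyclopropyl ring and stands in a triple bond to N1, and N1 carries O4, with a formal plus on N1 and a formal minus on O4. Partner B has a triple bond between C3 and C5, with a methyl group on C3 and a hydrogen on C5. Two bonds must form, C7-C5 and O4-C3, and they close a ring of five atoms in the product.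

How high should the barrier be? The forecaster reasoned that the in-plane pi bond of the alkyne would be stiff, and that bending the linear dipole and the linear alkyne would cost energy. The forecaster guessed one value for the barrier from that cost.

And the two new bonds? The forecaster reasoned that C7-C5 would have the better orbital overlap, between the nucleophilic end of the alkyne and the electrophilic carbon of the dipole. It expected that bond to be the shorter one and O4-C3 to be the longer one, and it guessed a length for each.

What should the transition state look like? The forecaster reasoned that the reaction would be strongly exothermic. It expected the transition state to come well before the product geometry, with both forming bonds still long and the dipole only partly bent. The forecaster concluded that the transition state would be early.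

Now to the calculation. Unless something else is named, an energy here is an electronic energy at ωB97M-V/def2-TZVP on geometries from B3LYP-D3(BJ)/def2-SVP in the gas phase and a barrier is counted from the separated molecules. Start with what the climb is made of: the 16.4 kcal/mol of electronic energy to distort partner A, the 5.3 kcal/mol of electronic energy to distort partner B and the electronic interaction energy of -11.6 kcal/mol between them add up to the barrier of 10.1 kcal/mol in electronic energy above the separated molecules at B3LYP-D3(BJ)/def2-SVP in the gas phase. The figure to hold on to is a barrier of 14.0 kcal/mol at ωB97M-V/def2-TZVP//B3LYP-D3(BJ)/def2-SVP in the gas phase, in electronic energy, above the separated molecules. The blind forecast of 12.0 kcal/mol for the barrier in electronic energy above the separated molecules at ωB97M-V/def2-TZVP//B3LYP-D3(BJ)/def2-SVP in the gas phase proved 2.0 kcal/mol too low, which counts as a hit.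

And the whole step? It comes to a -85.4 kcal/mol reaction energy at ωB97M-V/def2-TZVP//B3LYP-D3(BJ)/def2-SVP in the gas phase, in electronic energy, between the separate, relaxed molecules of the two sides. What about the frontier orbitals? The gap from the HOMO of partner A to the LUMO of partner B at B3LYP-D3(BJ)/def2-SVP, 7.8 eV, and the gap from the HOMO of partner B to the LUMO of partner A at B3LYP-D3(BJ)/def2-SVP, 7.7 eV, are about the same.

Now you can look at the geometry. The saddle point carries a single imaginary frequency of 437i cm-1, and the reacting atoms form a ring of five atoms there. On the carbon-carbon side the calculation has C7-C5 measuring 2.20 Å at the transition state, and the forecast of 2.20 Å for C7-C5 proved exactly right, which counts as a hit. The optimised structure shows, for the other new bond, O4-C3 measuring 2.41 Å. The forecast of 2.42 Å for O4-C3 proved 0.01 Å too long, which counts as a hit. For scale, the path ends with C7-C5 measuring 1.43 Å at the product end of the path and O4-C3 measuring 1.35 Å.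

How far have the electrons moved by then? The bond orders are of Wiberg's kind, in the IAO basis and the charges are IAO charges, at B3LYP-D3(BJ)/def2-SVP. The saddle point has C7-C5 with a bond order of 0.26 at the transition state and O4-C3 with a bond order of 0.17. Among the bonds of the two partners you find N1-O4 with a bond order of 1.41, C7-N1 with a bond order of 2.11 and C5-C3 with a bond order of 2.61. Has charge passed between the partners? The same structure carries a net charge of -0.01 e on partner A at the transition state and a net charge of 0.01 e on partner B at the transition state.

Where, then, does the transition state stand on the path? Along the path the bonds change in one stage, and along the path C7-C5 changes before O4-C3. On average the two forming bonds stand at 18% of their change in bond order at the transition state, with a synchronicity of 0.82 at the transition state. The blind forecast that the transition state would be early holds: this is an early transition state.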